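`C=C/[CH:9]=[CH:1]\[CH:3]=[CH:7]/[CH2:2]c1ccc(F)cc1>>C=C[CH2:9]/[CH:1]=[CH:3]\[CH:7]=[CH:2]\c1ccc(F)cc1`

`C=C/[CH:9]=[CH:1]\[CH:3]=[CH:7]/[CH2:2]CO>>C=C[CH2:9]/[CH:1]=[CH:3]\[CH:7]=[CH:2]\CO`

Taken from left to right as drawn, the one reaction is a [1,5]-sigmatropic hydrogen shift and so is the other.

A single group separates the two structures: C2 bears a 4-fluorophenyl ring in the 4-fluorophenyl member and a hydroxymethyl group in the hydroxymethyl member. On the left-hand side of each reaction stands an open-chain triene in which C2 is a saturated carbon carrying H2, a second hydrogen and the group, and is bonded to C7 of the chain. On the right-hand side stands an isomer of that triene, with the former H2 on C9 and C9 now the saturated carbon. For both members alike, H2-C9 forms and H2-C2 breaks. C2-C7 rises to a double bond and C3-C1 rises to a double bond, while C7-C3 drops to a single bond and C1-C9 drops to a single bond. The group stands directly on C2 on both sides, and so on an atom whose bonds change: a saturated carbon on the left, a double-bonded carbon on the right. In the 4-fluorophenyl member the fluorine lies further off, across the ring. In the hydroxymethyl member the oxygen lies further off, on the carbon bonded to C2.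

Neither the kind of energy nor the medium changes: each number is an electronic reaction energy in the gas phase; the same structures, those optimised at B3LYP-D3(BJ)/def2-SVP, are used at both levels; right-hand side less left-hand side, taken between the reactant and the product, each at its lowest located minimum: that is either member's reaction energy; which member has the lower, that is the more negative, reaction energy is said only for differences above 1.0 kcal/mol.

At B3LYP/def2-SVP, 0.0 kcal/mol is computed as the reaction energy of the 4-fluorophenyl member, 6.0 kcal/mol as that of the hydroxymethyl member; the 4-fluorophenyl member's reaction energy is the lower of the two, by 6.0 kcal/mol.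

The 4-fluorophenyl member has a reaction energy of 0.8 kcal/mol at B3LYP-D3(BJ)/def2-SVP, the hydroxymethyl member one of 6.7 kcal/mol; the difference comes to 5.9 kcal/mol, and the lower value belongs to the 4-fluorophenyl member.

On paper, the hydroxymethyl member's reaction forwards and the 4-fluorophenyl member's backwards add up to an exchange, whose energy is the hydroxymethyl member's reaction energy less the 4-fluorophenyl member's.

The step from B3LYP/def2-SVP to B3LYP-D3(BJ)/def2-SVP changes the reaction energy of the 4-fluorophenyl member by +0.8 kcal/mol and that of the hydroxymethyl member by +0.7 kcal/mol; the difference between the two changes by 0.1 kcal/mol, from +6.0 kcal/mol to +5.9 kcal/mol.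

For this class the count runs over 146 pairs, which draw on 105 reactions: signs aside, the median is 0.6 kcal/mol for a reaction energy's shift and 0.4 kcal/mol for a difference's change, and 0.8 kcal/mol bounds the change in eight pairs out of ten; a lower member can be named at B3LYP/def2-SVP in 77 pairs: at B3LYP-D3(BJ)/def2-SVP the same member is lower in 68, the other in none, and the call is too close in 9; that count includes this pair.

For one more pair from the class, take the difference at B3LYP-D3(BJ)/def2-SVP to be its value at B3LYP/def2-SVP: within 0.8 kcal/mol of that value eight times out of ten; the lower member stays the lower in 68 of 77 pairs that can be ranked; for a single reaction energy the median shift is 0.6 kcal/mol, above the difference's 0.4 kcal/mol yet under two times that; what is measured is the change of level, not the error of either level.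

This pair: a change of 0.1 kcal/mol in the difference, within the 0.8 kcal/mol that covers eight pairs in ten; the ranking is the same both times: the 4-fluorophenyl member lies lower at B3LYP/def2-SVP and at B3LYP-D3(BJ)/def2-SVP.

How often such an estimate holds was counted on some computed cases of the class; for further cases it may hold less often.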